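`FC(F)(F)[S@:6]([CH2:2][CH:8]=[CH2:3])=[O:5]`

I look at what sits on the reacting atoms. S6 carries three things: a trifluoromethyl group, the oxygen O5 and the allyl carbon C2. C2 is a methylene joined to C8. C8 is drawn with a double bond to the terminal methylene C3. The reactant is `[CH2:3]=[CH:8][CH2:2][S@:6](=[O:5])C(F)(F)F` and the product is `C=CCOSC(F)(F)F`.

Now the bonds. C2-S6 breaks. C3-O5 forms. C3-C8 drops to a single bond. C8-C2 rises to a double bond. S6-O5 drops to a single bond. The allyl group leaves sulfur and arrives on oxygen by its other end. I count the reacting atoms: S6, O5, C3, C8, C2. They make a ring of five at the transition state.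

What would one expect from the structures alone? The forecaster reasoned that the trifluoromethyl group pulls density from sulfur and weakens the sulfur-oxygen interaction of the starting sulfoxide. It reasoned that the sulfur would then be well accommodated in the product, so the product should be the isomer of lower energy. The forecaster thought that the breaking carbon-sulfur bond should already be weakened. It expected the unsubstituted terminus to offer no resistance to closing the new bond. The forecaster concluded that the barrier should be low for a rearrangement of this type.

I need a convention for the energies: unless something else is named, an energy here is an electronic energy at ωB97M-V/def2-TZVP on geometries from B3LYP-D3(BJ)/def2-SVP in the gas phase, and a barrier is counted from the reactant at its lowest located minimum.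

For the climb the calculation gives a barrier of 22.4 kcal/mol in electronic energy above the reactant at its lowest located minimum at ωB97M-V/def2-TZVP//B3LYP-D3(BJ)/def2-SVP in the gas phase. The blind forecast of 16.0 kcal/mol for the barrier in electronic energy above the reactant at its lowest located minimum at ωB97M-V/def2-TZVP//B3LYP-D3(BJ)/def2-SVP in the gas phase came out 6.4 kcal/mol too low. Across the step the calculation gives a reaction energy of -4.5 kcal/mol in electronic energy between the separate, relaxed molecules of the two sides at ωB97M-V/def2-TZVP//B3LYP-D3(BJ)/def2-SVP in the gas phase. The blind forecast of -8.0 kcal/mol for the reaction energy in electronic energy between the separate, relaxed molecules of the two sides at ωB97M-V/def2-TZVP//B3LYP-D3(BJ)/def2-SVP in the gas phase came out 3.5 kcal/mol too low.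

I keep the saddle point fixed and change only the level. The calculation finds that on this one geometry the barrier in electronic energy above the reactant at its lowest located minimum in the gas phase comes to 10.9 kcal/mol at B3LYP-D3(BJ)/def2-SVP, 12.4 kcal/mol at B3LYP-D3(BJ)/6-31G(d), 17.3 kcal/mol at M06-2X/6-311+G(d,p), 16.1 kcal/mol at ωB97M-V/def2-SVP and 22.4 kcal/mol at ωB97M-V/def2-TZVP. I take each shift against the geometry's own level. The calculation finds that going from B3LYP-D3(BJ)/def2-SVP to B3LYP-D3(BJ)/6-31G(d)//B3LYP-D3(BJ)/def2-SVP, in electronic energy in the gas phase, raises the barrier by 1.5 kcal/mol. Next, going from B3LYP-D3(BJ)/def2-SVP to ωB97M-V/def2-SVP//B3LYP-D3(BJ)/def2-SVP, in electronic energy in the gas phase, raises the barrier by 5.2 kcal/mol. Then, going from B3LYP-D3(BJ)/def2-SVP to M06-2X/6-311+G(d,p)//B3LYP-D3(BJ)/def2-SVP, in electronic energy in the gas phase, raises the barrier by 6.4 kcal/mol.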